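Look first at the two molecules, `c1ccc([N-:8][N+:4]#[CH:3])cc1` and `C[C:6](CO)=[CH2:7]`. The phenyl compound holds a chain of three atoms that runs from C3 through N4 to N8. C3 is a terminal carbon with one hydrogen and a triple bond to N4. N4 bears the formal positive charge, N8 bears the formal negative charge, and the phenyl group sits on N8. In the other molecule a double bond joins C6 and C7. C6 bears a methyl group and a hydroxymethyl group, and C7 is a plain methylene end.

The chain has two ends, C3 and N8, and the double bond has two carbons. Each end has to find a carbon, and two pairings are open. Which bonds does each pairing make?

One pairing runs `c1ccc([N-:8][N+:4]#[CH:3])cc1.C[C:6](CO)=[CH2:7]>>C[C@:6]1(CO)[N:8](c2ccccc2)[N:4]=[CH:3][CH2:7]1`. Here C3-C7 forms and N8-C6 forms, and the five-membered ring of the product has the substituted carbon C6 bonded to N8. This is the substituted carbon at nitrogen path. The other pairing runs `c1ccc([N-:8][N+:4]#[CH:3])cc1.C[C:6](CO)=[CH2:7]>>C[C@@:6]1(CO)[CH:3]=[N:4][N:8](c2ccccc2)[CH2:7]1`. Here C3-C6 forms and N8-C7 forms, and the five-membered ring has C6 bonded to C3, with the methylene carbon C7 on N8. This is the substituted carbon at carbon path. On either path C7-C6 drops to a single bond and C3-N4 drops to a double bond.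

A yardstick comes next: charges are IAO charges and bond orders are Wiberg bond orders in the IAO basis, at B3LYP-D3(BJ)/def2-SVP. On both paths the reacting atoms form a ring of five atoms at the transition state. How far have the new bonds come there? C3-C7 has made 27% of its change in bond order at the transition state of the substituted carbon at nitrogen path, and N8-C6 has made 14% of its change in bond order. For the other pairing, C3-C6 has made 26% of its change in bond order at the transition state of the substituted carbon at carbon path, and N8-C7 has made 21% of its change in bond order. Placed on the path as a whole, the transition state is early in both paths.

What height does each transition state come to? Here the level is ωB97M-V/def2-TZVP//B3LYP-D3(BJ)/def2-SVP in the gas phase, energies are told in electronic energy and a barrier is measured from the separated molecules, save where something else is named. Set side by side, from the substituted carbon at nitrogen path to the substituted carbon at carbon path the barrier in electronic energy above the separated molecules at ωB97M-V/def2-TZVP//B3LYP-D3(BJ)/def2-SVP in the gas phase goes up by 6.1 kcal/mol, from 2.7 kcal/mol to 8.8 kcal/mol. The verdict of the calculation is plain: the substituted carbon at nitrogen path is favoured over the substituted carbon at carbon path, of the paths computed.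

Do the two transition states also differ in how charge is spread over the reacting atoms? Start with the carbon end of the chain: the charge on C3 at the transition state of the substituted carbon at carbon path, -0.13 e, is more negative than that at the transition state of the substituted carbon at nitrogen path, -0.09 e. For the nitrogen end, the charge on N8 at the transition state of the substituted carbon at carbon path, -0.19 e, is more positive than that at the transition state of the substituted carbon at nitrogen path, -0.23 e.

And the two carbons of the double bond? The calculation places there a charge of 0.03 e on C6 at the transition state of the substituted carbon at nitrogen path, beside a charge of -0.30 e on C7. The other path has a charge of 0.00 e on C6 at the transition state of the substituted carbon at carbon path, beside a charge of -0.29 e on C7.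

Do the two ring products differ as well? The reaction energy in electronic energy between the separate, relaxed molecules of the two sides at ωB97M-V/def2-TZVP//B3LYP-D3(BJ)/def2-SVP in the gas phase on the substituted carbon at nitrogen path, -70.7 kcal/mol, is lower than that on the substituted carbon at carbon path, -68.5 kcal/mol.

One question remains: what do the barriers look like from the calculation that supplied the geometries? The barrier in electronic energy above the separated molecules at B3LYP-D3(BJ)/def2-SVP in the gas phase on the substituted carbon at nitrogen path, -4.2 kcal/mol, is lower than that on the substituted carbon at carbon path, 5.4 kcal/mol.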